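`C[S@:6]([CH2:1][C:9](Cl)=[CH2:4])=[N:3]C(=O)c1ccccc1Cl`

The sulfur atom S6 of the reactant carries three groups: a methyl group, the nitrogen atom N3 through a double bond, and an allyl chain attached through its methylene carbon C1. The chain continues to C9, which bears a chlorine atom, and ends in the terminal methylene carbon C4, joined to C9 by a double bond. N3 carries a benzoyl group whose ring has a chlorine atom next to the point where the carbonyl group is attached. As drawn, the reaction is `C[S@:6]([CH2:1][C:9](Cl)=[CH2:4])=[N:3]C(=O)c1ccccc1Cl>>C[S:6][N:3](C(=O)c1ccccc1Cl)[CH2:4][C:9](Cl)=[CH2:1]`. The step drawn here, read from left to right, is a [2,3] rearrangement of an allyl sulfilimine to an N-allyl sulfenamide. C4-N3 forms and C1-S6 breaks. In the drawn structures, C9-C1 rises to a double bond and C4-C9 drops to a single bond. The sulfur-nitrogen double bond of the reactant is drawn single in the product, and the methyl group stays on S6.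

The forecaster reasoned that the benzoyl group would delocalize the nitrogen lone pair and make N3 a weaker nucleophile. A cyclic rearrangement of this kind should run readily near room temperature. The forecaster expected the deactivated nitrogen to raise that barrier somewhat. The forecaster judged the sulfur-nitrogen linkage of the reactant to be weak and polarized. The product should replace that linkage and the carbon-sulfur bond with a normal sulfur-nitrogen single bond and a strong carbon-nitrogen bond. The forecaster concluded that the step would be strongly downhill.

For the numbers that come next, unless something else is named, an energy here is an electronic energy at ωB97M-V/def2-TZVP on geometries from B3LYP-D3(BJ)/def2-SVP in the gas phase and a barrier is counted from the reactant at its lowest located minimum. The calculation places a 22.0 kcal/mol barrier at ωB97M-V/def2-TZVP//B3LYP-D3(BJ)/def2-SVP in the gas phase, in electronic energy, above the reactant at its lowest located minimum on this step. On the climb itself, the blind forecast of 21.0 kcal/mol for the barrier in electronic energy above the reactant at its lowest located minimum at ωB97M-V/def2-TZVP//B3LYP-D3(BJ)/def2-SVP in the gas phase turned out 1.0 kcal/mol too low, which counts as a hit. The count can also begin elsewhere on the same path, and the calculation then gives a 19.0 kcal/mol barrier at ωB97M-V/def2-TZVP//B3LYP-D3(BJ)/def2-SVP in the gas phase, in electronic energy, above the minimum at the reactant end of the path.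

The level of theory is the next thing that moves the number: keeping the structures of the saddle point and of the minima on both sides as B3LYP-D3(BJ)/def2-SVP gave them, the barrier in electronic energy above the reactant at its lowest located minimum in the gas phase is 10.3 kcal/mol at B3LYP-D3(BJ)/def2-SVP, 15.9 kcal/mol at B3LYP/6-31G(d), 14.6 kcal/mol at B3LYP-D3(BJ)/def2-TZVP, 17.6 kcal/mol at M06-2X/6-31G(d) and 22.0 kcal/mol at ωB97M-V/def2-TZVP. Each of these levels can be read against the level that supplied the geometries. Set against B3LYP-D3(BJ)/def2-SVP, B3LYP/6-31G(d)//B3LYP-D3(BJ)/def2-SVP raises the barrier, counted from the reactant at its lowest located minimum, by 5.6 kcal/mol; both barriers are in electronic energy in the gas phase. Likewise, set against B3LYP-D3(BJ)/def2-SVP, B3LYP-D3(BJ)/def2-TZVP//B3LYP-D3(BJ)/def2-SVP raises the barrier, counted from the reactant at its lowest located minimum, by 4.3 kcal/mol; both barriers are in electronic energy in the gas phase. The third comparison brings in another functional: set against B3LYP-D3(BJ)/def2-SVP, M06-2X/6-31G(d)//B3LYP-D3(BJ)/def2-SVP raises the barrier, counted from the reactant at its lowest located minimum, by 7.3 kcal/mol; both barriers are in electronic energy in the gas phase.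

What remains is where the step leads. The path ends with a -24.5 kcal/mol reaction energy at ωB97M-V/def2-TZVP//B3LYP-D3(BJ)/def2-SVP in the gas phase, in electronic energy, between the minima at the two ends of the path. The same path shows a -29.7 kcal/mol reaction energy at B3LYP-D3(BJ)/def2-SVP in the gas phase, in electronic energy, between the minima at the two ends of the path. The step also has a -22.1 kcal/mol reaction energy at ωB97M-V/def2-TZVP//B3LYP-D3(BJ)/def2-SVP in the gas phase, in electronic energy, between the reactant and the product, each at its lowest located minimum. The blind forecast of -32.0 kcal/mol for the reaction energy in electronic energy between the reactant and the product, each at its lowest located minimum at ωB97M-V/def2-TZVP//B3LYP-D3(BJ)/def2-SVP in the gas phase turned out 9.9 kcal/mol too low.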